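The structures as drawn already say where the reacting atoms stand. In `C[c:6]1[cH:9][cH:3]c(=O)o[cH:5]1` the methyl group sits on C6, C3 is bonded to the carbonyl carbon, and C5 is bonded to the ring oxygen. In `CC(C)(C)[C:8]#[CH:2]` the tert-butyl group sits on C8, and C2 carries the terminal hydrogen. The step as drawn is `C[c:6]1[cH:9][cH:3]c(=O)o[cH:5]1.CC(C)(C)[C:8]#[CH:2]>>CC(C)(C)[C:8]1=[CH:2][C@@H:3]2C(=O)O[C@H:5]1[C:6](C)=[CH:9]2`. As drawn, from left to right, this step is a Diels-Alder reaction of a 2-pyrone with an alkyne. Two bonds form, C3-C2 and C5-C8. In the same step C2-C8 drops to a double bond, C3-C9 and C6-C5 drop to single bonds, and C9-C6 rises to a double bond.

The forecaster mistook C3 for the electrophilic end of the ring, which in this pyrone is the oxygen-bearing C5. It reasoned that C2 would be the nucleophilic end of the alkyne. The forecaster judged that this pairing of C3 with C2 should dominate the approach. C5-C8 was expected to lag because, on that mistaken view of the ring, the orbital match there should be weaker, and because the tert-butyl group on C8 should need room beside the methyl-bearing C6. The forecaster concluded that C3-C2 would change before C5-C8. The forecaster assumed that an alkyne with only an alkyl group would gain mild polar help, and it guessed a figure for the barrier on that reasoning. Both bonds should be partly formed at one saddle point, and the path should run in one stage. The forecaster pictured that saddle point as central.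

Unless something else is named, an energy here is an electronic energy at B3LYP-D3(BJ)/def2-SVP in the gas phase, and a barrier is counted from the complex of the two partners. Bond orders are Wiberg bond orders in the IAO basis and charges are IAO charges. The atoms to watch along the path are C2, C3, C5 and C8, and at 4% of the stretch of the path in which the bonds change the electronic energy at B3LYP-D3(BJ)/def2-SVP in the gas phase is 14.8 kcal/mol above the complex of the two partners, with C3-C2 at 2.59 Å (bond order 0.06), C5-C8 at 2.66 Å (0.06).

Where does the transition state lie? The transition state lies at 40% of the stretch of the path in which the bonds change. The blind forecast that the transition state would be central does not hold: judged by how far the bond changes have come at the transition state, 33% on average (under 40% early, over 60% late), the transition state is early; the per cent of the stretch says where it lies on the way, which is another measure.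

Do C3-C2 and C5-C8 change together or one after the other? The blind forecast that C3-C2 would change before C5-C8 along the path does not hold: along the path C3-C2 and C5-C8 change together. C3-C2 and C5-C8 are about equally far along at the transition state. As for the form of the profile, the blind forecast that the path would run in one stage holds: the path has a single stage.

On the height of the saddle point, the calculation has a barrier in electronic energy above the complex of the two partners at ωB97M-V/def2-TZVP//B3LYP-D3(BJ)/def2-SVP in the gas phase that comes to 27.5 kcal/mol. Beside it stands a barrier in electronic energy above the complex of the two partners at B3LYP-D3(BJ)/def2-SVP in the gas phase that comes to 24.8 kcal/mol. The blind forecast of 27.0 kcal/mol for the barrier in electronic energy above the complex of the two partners at B3LYP-D3(BJ)/def2-SVP in the gas phase came out 2.2 kcal/mol too high.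

On the descent the bonds to read are C3-C2 and C5-C8, and at 95% of the stretch of the path in which the bonds change the electronic energy at B3LYP-D3(BJ)/def2-SVP in the gas phase is 17.7 kcal/mol below the complex of the two partners, with C3-C2 at 1.67 Å (bond order 0.91), C5-C8 at 1.66 Å (0.91). The point at 95% of that stretch is not the path's end: its energy stands 16.2 kcal/mol above the minimum at the product end of the path. The step as a whole shows a -33.9 kcal/mol reaction energy in electronic energy between the minima at the two ends of the path at B3LYP-D3(BJ)/def2-SVP in the gas phase.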